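Which groups sit on or next to the reacting atoms of `C[C@@H:3]1[CH:7]=[C:9](c2ncco2)[CH2:2][N:4]=[N:8]1>>C/[CH:3]=[CH:7]\[C:9](c1ncco1)=[CH2:2].[N:4]#[N:8]`?

As drawn, from left to right, this step is a retro-Diels-Alder loss of dinitrogen from a 3,6-dihydropyridazine to a diene.

C3 and C2 are the two ring carbons bound to nitrogen. C3 carries a methyl group and one hydrogen and is a stereocentre, while C2 is a methylene carbon with two hydrogens. Next to them lie C7, with one hydrogen, and C9, which bears an oxazole ring joined through the carbon between that ring's nitrogen and oxygen. C7 and C9 share a double bond in the six-membered ring, and its other two atoms, N4 and N8, share a double bond as well.

Which bonds to nitrogen change? C3-N8 breaks and C2-N4 breaks. N4-N8 becomes the triple bond of dinitrogen, a molecule of its own.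

What becomes of the four ring carbons? C3-C7 rises to a double bond, C9-C2 rises to a double bond, and C7-C9 drops to a single bond. The open chain ends in a methylene group at C2.

How is the C3-C7 double bond drawn? It is cis, with the methyl group and C9 on the same side, and C3 is no longer a stereocentre.

A solvent model enters by single points alone, on the geometries optimised in the gas phase; the level is B3LYP-D3(BJ)/def2-SVP throughout, and the kind of energy is electronic; as its zero a barrier has the reactant at its lowest located minimum. For this step a barrier of 14.3 kcal/mol in the gas phase stands beside one of 16.2 kcal/mol in a conductor-like polarizable continuum model of acetonitrile: a change of +1.9 kcal/mol. Among the steps counted for the class, 345 in all, the shift of the barrier has +1.9 kcal/mol as its median and +0.8 kcal/mol to +2.3 kcal/mol as the span of eight in ten; this step is one of the counted; it lies within that span. If a further step of this class is in question, add 1.9 kcal/mol to its barrier in the gas phase to estimate the one in the conductor-like model of acetonitrile; the margin that goes with the estimate is 1.1 kcal/mol, the span's greatest distance from the median; the margin takes up the spread of the shift: how near a continuum model comes to a real solvent is another matter; more than half of the median shift is margin here (1.1 kcal/mol of 1.9 kcal/mol): the direction carries to a further step, the size much less so. Put to this step, the rule gives 14.3 kcal/mol plus 1.9 kcal/mol, or 16.2 kcal/mol: to the tenth the barrier computed in the conductor-like model of acetonitrile; with nothing added the gap would be 1.9 kcal/mol.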